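The question: in the reaction `COC(OC)[C:8]1=[C:9](Cl)[CH2:7][N:1]=[N:6][CH2:4]1>>COC(OC)[C:8]([C:9](Cl)=[CH2:7])=[CH2:4].[N:1]#[N:6]`, which bonds change, and how high is the barrier of the step?

The bonds to break are C7-N1 and C4-N6, the two links that tie the nitrogen pair to the carbon skeleton. In the same step C7-C9 rises to a double bond, C8-C4 rises to a double bond, N6-N1 rises to a triple bond, and C9-C8 drops to a single bond.

The reasoning starts from the structure. Reading round the drawn ring of `COC(OC)[C:8]1=[C:9](Cl)[CH2:7][N:1]=[N:6][CH2:4]1` gives six atoms: C8, C9, C7, N1, N6, C4, and back to C8. C8 and C9 share the one carbon-carbon double bond of the ring. C8 carries the dimethoxymethyl group and C9 carries the chlorine. C7 and C4 are methylene carbons, each bonded to one nitrogen, and N1 and N6 are joined by a double bond. Neither nitrogen carries anything beyond its two ring bonds.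

Each nitrogen is tied to carbon by one single bond, so cutting C7-N1 and C4-N6 sets the nitrogen pair free as `N#N`. What remains is a chain of four carbons, C7, C9, C8, C4, and that chain is the open diene `[CH2:7]=[C:9](Cl)[C:8](=[CH2:4])C(OC)OC`. C7 and C4 are its two methylene ends, and C9 and C8 are its two inner carbons, still bearing the chlorine and the dimethoxymethyl group. No hydrogen moves, and neither methoxy group takes part. One cyclic molecule gives two acyclic ones.

The remaining question is how high the barrier of this ring opening stands.

No structure was relaxed in a solvent: each number there rests on single points at the gas-phase geometries and is set against the gas phase; energies are electronic, at B3LYP-D3(BJ)/def2-SVP, the barrier counted from the minimum at the reactant end of the path; 0.5 kcal/mol or less counts as about the same. The calculation finds a barrier of 10.8 kcal/mol in the gas phase for this ring opening. In the conductor-like model acetonitrile raises the barrier by 1.7 kcal/mol and toluene raises it by 1.0 kcal/mol. The two methoxy groups stand on the carbon attached to C8, outside the ring as drawn. In SMD acetonitrile raises the barrier by 2.5 kcal/mol and toluene raises it by 1.4 kcal/mol. Between the conductor-like model and SMD the barrier differs most for acetonitrile: by 0.8 kcal/mol, SMD's being the higher. By charge is meant the IAO charge. The labelled atoms are the ring atoms C8, C9, C7, N1, N6 and C4 as drawn: C7-N1 and C4-N6 break, C7-C9 and C8-C4 rise to double bonds, N6-N1 rises to a triple bond, and C9-C8 drops to a single bond. At the transition state the labelled atoms bear about as much charge, signs aside, as at the reactant end of the path. Of every 100 steps computed alike whose labelled atoms bear about as much charge, signs aside, at the transition state, acetonitrile in the conductor-like model lowers the barrier in 51, leaves it about the same in 33 and raises it in 16: this step is one of the 16 with the higher barrier; in SMD acetonitrile raises this step's barrier.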